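`O=[S@@:3]1[CH2:7][CH:6]=[CH:8][CH2:5][O:2]1>>O=[S:3]=[O:2].[CH2:7]=[CH:6][CH:8]=[CH2:5]`

`O=[S@:3]1[CH2:7][C:6](c2ccccn2)=[CH:8][CH2:5][O:2]1>>O=[S:3]=[O:2].c1ccc([C:6](=[CH2:7])[CH:8]=[CH2:5])nc1`

One class holds both reactions shown: taken from left to right as drawn, either one is a retro-hetero-Diels-Alder loss of sulfur dioxide from a sultine to a diene.

One change separates the two reactants: C6 carries a hydrogen atom in the hydrogen member and a 2-pyridyl group in the 2-pyridyl member. The left-hand side of each reaction is a single molecule, a six-membered sultine ring running S3, C7, C6, C8, C5, O2, with a double bond between C6 and C8 and a further oxygen on S3. The right-hand side is two molecules: sulfur dioxide, which takes S3 and O2, and a diene with the carbon chain C7, C6, C8, C5. That diene is buta-1,3-diene in the hydrogen member and its 2-pyridyl derivative in the 2-pyridyl member. In both reactions C7-S3 breaks and C5-O2 breaks. C7-C6, C8-C5 and O2-S3 each rise to a double bond, and C6-C8 drops to a single bond. The 2-pyridyl group sits on C6 on both sides: a ring carbon on the left, an inner carbon of the diene on the right. C6 is itself an atom whose bonds change, and it stands next to C7, an atom of the broken C7-S3 bond. C5 lies two bonds away from it, through C8.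

A reaction energy is, for both members, the difference between the separate, relaxed molecules of the two sides, left-hand side subtracted from right-hand side; the four reaction energies are computed at B3LYP-D3(BJ)/def2-SVP for the gas phase; the structures of reactants and products were optimised once, at B3LYP-D3(BJ)/def2-SVP, and their harmonic frequencies come from that level too; a difference of 1.0 kcal/mol or less is too close to call; above that, the lower reaction energy is the more negative or less positive one; each free energy is that of ideal gases at 1 atm and 298.15 K; two product molecules have more free motion than the one reactant had, and only the free energy counts that gain of entropy.

In electronic energy the hydrogen member shows a reaction energy of 14.4 kcal/mol, the 2-pyridyl member one of 19.7 kcal/mol, so that the hydrogen member lies 5.3 kcal/mol lower.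

In free energy, -1.6 kcal/mol is computed as the reaction energy of the hydrogen member, 3.6 kcal/mol as that of the 2-pyridyl member; the difference comes to 5.2 kcal/mol, and the lower value belongs to the hydrogen member.

On paper, the 2-pyridyl member's reaction forwards and the hydrogen member's backwards add up to an exchange, whose energy is the 2-pyridyl member's reaction energy less the hydrogen member's.

The hydrogen member's reaction energy shifts by -16.0 kcal/mol between electronic energy and free energy; the 2-pyridyl member's shifts by -16.1 kcal/mol; with its sign, the difference is +5.3 kcal/mol before and +5.2 kcal/mol after the change, 0.1 kcal/mol apart.

The count for this class covers 306 pairs built from 266 reactions: the median sizes are 16.2 kcal/mol for the shift of a reaction energy and 0.4 kcal/mol for the change of a difference; in eight pairs out of ten the change stays at 0.7 kcal/mol or less; ranking is possible in electronic energy for 159 pairs: in free energy the ranking comes out the same in 138, opposite in none, too close to call in 21; the pairs counted for the class include this pair.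

Looking ahead to the next pair of this class, the difference in electronic energy serves as the estimate in free energy, to within 0.7 kcal/mol eight times out of ten; in 138 of the 159 ranked pairs the lower member stays the same; one reaction energy alone shifts by 16.2 kcal/mol in the median, at least double the 0.4 kcal/mol of a difference; agreement between the two settings is counted; the accuracy of the harmonic treatment is a separate matter.

This pair: a change of 0.1 kcal/mol in the difference, within the 0.7 kcal/mol that covers eight pairs in ten; in electronic energy as in free energy, the lower reaction energy belongs to the hydrogen member.

How often such an estimate holds was counted on some computed cases of the class; for further cases it may hold less often.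

Oxidised sulfur needs a larger basis than def2-SVP. B3LYP-D3(BJ)/def2-SVP puts the electronic reaction energies too high: on the same geometries ωB97M-V/def2-TZVP gives +8.8 kcal/mol for the hydrogen member and +12.5 kcal/mol for the 2-pyridyl member. In free energy that makes -3.6 kcal/mol for the 2-pyridyl member, which is downhill, not uphill.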